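How high is the barrier for adding this nitro compound across the double bond of methyl acrylate, and how far does that height depend on the surroundings of the reacting pair?

Start with the groups that sit on or next to the reacting atoms in the reaction as drawn, `COC(=O)[N+:5](=[O:1])[O-:2].COC(=O)[CH:6]=[CH2:9]>>COC(=O)[N:5]1[O:1][CH2:9][C@@H:6](C(=O)OC)[O:2]1`. On the left stands a nitrogen, N5, that carries two oxygens, O1 and O2, and a methoxycarbonyl group, whose carbonyl carbon is bonded straight to N5. N5 bears a formal plus charge, O2 bears a formal minus charge, and O1 is drawn with a double bond to N5. The other partner is methyl acrylate. C6 carries a hydrogen and the ester group, whose carbonyl carbon is bonded straight to C6, and C9 is the methylene end of the double bond, with two hydrogens on it.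

Now read across the arrow. In the product O1 is bonded to C9 and O2 is bonded to C6, so the carbon with the ester group ends up on one oxygen and the methylene end on the other. Walking round the ring as drawn, you pass N5, O1, C9, C6 and O2, and then come back to N5. Two bonds form, O1-C9 and O2-C6, and they form in the same step. O1-N5 drops to a single bond, and C9-C6 drops to a single bond. N5 now has three single bonds and carries no formal charge, and O2 carries none either. C6 ends up with four different groups, namely hydrogen, the ester group, O2 and C9, and the product is drawn with one configuration at that centre. At the saddle point the reacting atoms form a ring of five atoms, and the calculation has this arrangement endo, with a carbonyl group s-cis to the reacting double bond beside it.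

The question of height now needs an energy. Energies are electronic, at B3LYP-D3(BJ)/def2-SVP; the barrier is counted from the complex of the two partners; each number in a solvent rests on single points at the gas-phase geometries and is set against the gas phase; 0.5 kcal/mol or less counts as about the same. For this step the calculation gives a barrier of 23.6 kcal/mol in the gas phase. The ester group on C6 and the methoxycarbonyl group on N5 come through the step intact. The conductor-like model lowers the barrier by 0.4 kcal/mol in acetonitrile and lowers it by 0.1 kcal/mol in toluene: both count as about the same as in the gas phase. SMD lowers the barrier by 0.7 kcal/mol in acetonitrile and lowers it by 0.3 kcal/mol in toluene: the second counts as about the same as in the gas phase. Which of the two continuum models is used, the conductor-like one or SMD, moves the barrier by no more than 0.5 kcal/mol for either solvent. Charges are IAO charges. The labelled atoms are N5 with its two oxygens O1 and O2 and the two alkene carbons C6 and C9, and at them O1-C9 and O2-C6 form, O1-N5 drops to a single bond, C9-C6 drops to a single bond, and N5-O2 is drawn single on both sides. At the transition state the labelled atoms bear 0.40 e less charge, signs aside, than at the reactant end of the path. Take 100 steps computed alike whose labelled atoms bear over 0.10 e less charge, signs aside, at the transition state: acetonitrile in the conductor-like model lowers the barrier in 31 of them, leaves it about the same in 38 and raises it in 31; this step is among the 38 with about the same barrier; in SMD acetonitrile lowers this step's barrier.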